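Begin with what sits at the reacting atoms in `CNC(=O)[CH2:1][CH2:2][Se@:6](C)=[O:8]>>CNC(=O)[CH:1]=[CH2:2].C[Se:6][OH:8]`: on the left, C1 carries the carbonyl carbon of a methylamide group, and its neighbour C2 carries the selenium atom Se6. As drawn, from left to right, this step is a selenoxide syn elimination.

What is the molecule on the left? It is `CNC(=O)[CH2:1][CH2:2][Se@:6](C)=[O:8]`, a chain of two methylene carbons, C1 and C2, with the methylamide group at one end and the selenium centre at the other. Se6 is drawn as a stereocentre with three substituents: C2, a methyl group and O8, and O8 is drawn doubly bonded to Se6. What about the hydrogens? C1 bears two, one of them named H1, and C2 bears two, neither of them labelled. The amide nitrogen carries one hydrogen and one methyl group, and the carbonyl oxygen stands on its carbon on both sides of the arrow; none of these atoms is labelled.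

Which atom takes up H1? O8, the oxygen on Se6. Now count the changes: H1-O8 forms, H1-C1 breaks, C2-Se6 breaks, C1-C2 rises to a double bond, and Se6-O8 drops to a single bond. So one new bond to hydrogen appears and two single bonds are lost, one at each carbon of the chain.

What comes out? Two molecules: `[CH2:2]=[CH:1]C(=O)NC`, with the new double bond between C1 and C2, where C1 bears the methylamide group and one hydrogen and C2 is a methylene end; and `C[Se:6][OH:8]`, where Se6 bears its methyl group and O8, and O8 bears the former H1.

The geometries come from B3LYP-D3(BJ)/def2-SVP; the barriers, electronic energies in the gas phase, count from the reactant at its lowest located minimum. From M06-2X/def2-TZVP to ωB97M-V/def2-TZVP this step's barrier goes from 26.9 kcal/mol to 27.9 kcal/mol: by +1.0 kcal/mol. In its class, 57 steps computed alike, the same change comes to +0.8 kcal/mol in the median and to between +0.4 kcal/mol and +1.1 kcal/mol in eight of ten: this step lies inside that span. In eight of ten or more of these steps the class's median, added to the barrier at M06-2X/def2-TZVP, gave the barrier at ωB97M-V/def2-TZVP to within 0.4 kcal/mol: on a next step of the class computed alike allow for that much. For this step the sum is 27.7 kcal/mol and the barrier at ωB97M-V/def2-TZVP 27.9 kcal/mol: 0.2 kcal/mol apart, within the allowance; without the median added the miss is 1.0 kcal/mol; this step is one of the 57 steps counted.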